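Student: How high is the barrier for this step, and how far does the number differ from one level of theory to another?

Tutor: Look at the bonds that have to be made and broken in `N#Cc1ccc(-c2cc[c:2](-[c:1]3[n:9][o:6][c:4](=O)[o:8]3)cn2)cc1>>N#Cc1ccc(-c2cc[c:2]([N:9]=[C:1]=[O:8])cn2)cc1.O=[C:4]=[O:6]`. C2-N9 forms; C2-C1, N9-O6 and C4-O8 break. C1-O8 rises to a double bond, and O6-C4 rises to a double bond. On the left, a five-membered ring of C1, N9, O6, C4 and O8 is bonded through C1 to C2, a carbon of a six-membered ring that holds one nitrogen, and C4 carries a carbonyl oxygen. On the right, N9 is bonded to C2 and joined to C1, C1 keeps O8, and C4 leaves with O6 and its carbonyl oxygen as carbon dioxide. The cyano group and its benzene ring are drawn alike on both sides. The step drawn here, read from left to right, is a loss of carbon dioxide from a dioxazolone to an isocyanate (the Lossen type).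

The saddle point and the minima on both sides of it were optimised at B3LYP-D3(BJ)/def2-SVP in the gas phase, and every other level here is a single point on those geometries. That leaves your question in two parts, with a third beside it. How high does the saddle point stand above the reactant? How far does that height differ from level to level? And where do the products lie? Energies are given in electronic energy at B3LYP-D3(BJ)/def2-SVP in the gas phase, unless something else is named, and a barrier is counted from the reactant at its lowest located minimum.

Take the shifts before the barriers themselves, each counted from the level of the geometry. The dispersion term comes first. At B3LYP-D3(BJ)/def2-SVP, in electronic energy, the D3(BJ) dispersion term moves the barrier, counted from the reactant at its lowest located minimum, by 0.3 kcal/mol, which counts as about the same. Next comes a change of basis set alone: going from B3LYP-D3(BJ)/def2-SVP to B3LYP-D3(BJ)/def2-TZVP//B3LYP-D3(BJ)/def2-SVP, in electronic energy in the gas phase, lowers the barrier, counted from the reactant at its lowest located minimum, by 4.3 kcal/mol. Then a different functional on that same basis set: going from B3LYP-D3(BJ)/def2-SVP to PBE0-D3(BJ)/def2-TZVP//B3LYP-D3(BJ)/def2-SVP, in electronic energy in the gas phase, raises the barrier, counted from the reactant at its lowest located minimum, by 4.9 kcal/mol. Two levels remain, and we take them one at a time. For the first of them, going from B3LYP-D3(BJ)/def2-SVP to ωB97X-D/6-311+G(d,p)//B3LYP-D3(BJ)/def2-SVP, in electronic energy in the gas phase, moves the barrier, counted from the reactant at its lowest located minimum, by 0.8 kcal/mol, which counts as about the same. For the second, going from B3LYP-D3(BJ)/def2-SVP to M06-2X/6-31G(d)//B3LYP-D3(BJ)/def2-SVP, in electronic energy in the gas phase, raises the barrier, counted from the reactant at its lowest located minimum, by 10.5 kcal/mol.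

Now the barriers, in the same order of levels. The calculation starts from a barrier in electronic energy above the reactant at its lowest located minimum at B3LYP-D3(BJ)/def2-SVP in the gas phase that comes to 42.2 kcal/mol. The dispersion-free level shows a barrier in electronic energy above the reactant at its lowest located minimum at B3LYP/def2-SVP//B3LYP-D3(BJ)/def2-SVP in the gas phase that comes to 42.5 kcal/mol. The change of basis set brings a barrier in electronic energy above the reactant at its lowest located minimum at B3LYP-D3(BJ)/def2-TZVP//B3LYP-D3(BJ)/def2-SVP in the gas phase that comes to 37.9 kcal/mol. Next in line stands a barrier in electronic energy above the reactant at its lowest located minimum at PBE0-D3(BJ)/def2-TZVP//B3LYP-D3(BJ)/def2-SVP in the gas phase that comes to 47.1 kcal/mol. After it comes a barrier in electronic energy above the reactant at its lowest located minimum at ωB97X-D/6-311+G(d,p)//B3LYP-D3(BJ)/def2-SVP in the gas phase that comes to 43.0 kcal/mol. The line closes with a barrier in electronic energy above the reactant at its lowest located minimum at M06-2X/6-31G(d)//B3LYP-D3(BJ)/def2-SVP in the gas phase that comes to 52.7 kcal/mol.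

The other end of the step is the pair of products, `N#Cc1ccc(-c2ccc(N=C=O)cn2)cc1` and `O=C=O`, each relaxed on its own. Here the calculation starts from a reaction energy of -42.2 kcal/mol in electronic energy between the separate, relaxed molecules of the two sides at B3LYP-D3(BJ)/def2-SVP in the gas phase. The dispersion-free level shows a reaction energy of -45.7 kcal/mol in electronic energy between the separate, relaxed molecules of the two sides at B3LYP/def2-SVP//B3LYP-D3(BJ)/def2-SVP in the gas phase. The change of basis set brings a reaction energy of -45.9 kcal/mol in electronic energy between the separate, relaxed molecules of the two sides at B3LYP-D3(BJ)/def2-TZVP//B3LYP-D3(BJ)/def2-SVP in the gas phase. Next in line stands a reaction energy of -37.8 kcal/mol in electronic energy between the separate, relaxed molecules of the two sides at PBE0-D3(BJ)/def2-TZVP//B3LYP-D3(BJ)/def2-SVP in the gas phase. After it comes a reaction energy of -45.4 kcal/mol in electronic energy between the separate, relaxed molecules of the two sides at ωB97X-D/6-311+G(d,p)//B3LYP-D3(BJ)/def2-SVP in the gas phase. The line closes with a reaction energy of -33.4 kcal/mol in electronic energy between the separate, relaxed molecules of the two sides at M06-2X/6-31G(d)//B3LYP-D3(BJ)/def2-SVP in the gas phase.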